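Where between reactants and product does the saddle point of this step lie, and what does it cost to reach it? Let us put the step on the board: `C[C:5]#[N+:1][S-:2].N#CC[N:9]=[CH2:8]>>C[C:5]1=[N:1][S:2][N:9](CC#N)[CH2:8]1`.

The step drawn here, read from left to right, is a 1,3-dipolar cycloaddition of a nitrile sulfide to an imine. This way round is computed here as a rival to the other one; whether partners of these two kinds take it in an experiment is not said here.

Partner A is `C[C:5]#[N+:1][S-:2]`, which bears N1, S2 and C5, and partner B is `[CH2:8]=[N:9]CC#N`, which bears C8 and N9. We start with what the drawing tells us. In partner A, C5 carries a methyl group and is triply bonded to N1, and N1 carries S2. In partner B, C8 is a methylene end doubly bonded to N9, and the carbon on N9 carries the cyano group. Two bonds form: C5-C8 and S2-N9. In the drawing, C5-N1 goes from triple to double, and C8-N9 drops to a single bond. The product is a five-membered ring.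

That leaves us with several open questions. How long are the new bonds at the saddle point, and how far has each one come? Which way do the electrons move? What does it cost to bend each partner into shape?

Take the lengths. The optimised saddle point has lengths of 2.06 Å for C5-C8 and 2.61 Å for S2-N9 at the transition state. For comparison, the product has C5-C8 at 1.53 Å at the product end of the path and S2-N9 at 1.76 Å.

Now we need a measure of progress. By bond order is meant the Wiberg bond order in the IAO basis, by charge the IAO charge, at B3LYP-D3(BJ)/def2-SVP. In the calculation, C5-C8 has made 40% of its change in bond order at the transition state, and S2-N9 has made 30% of its change in bond order. The two bonds that lose multiple-bond order in the drawing stand at a bond order of 2.09 for C5-N1 and a bond order of 1.58 for C8-N9. The path has a single stage, and the transition state is early.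

What about the electrons? Looking at the frontier orbitals, the gap from the HOMO of partner B to the LUMO of partner A at B3LYP-D3(BJ)/def2-SVP, 7.5 eV, is larger than the gap from the HOMO of partner A to the LUMO of partner B at B3LYP-D3(BJ)/def2-SVP, 4.8 eV. We can set two charges on S2 side by side: -0.16 e on S2 at the reactant end of the path and 0.11 e on S2 at the transition state.

Next come the energies. Unless something else is named, an energy here is a free energy (low modes after Grimme, 1 atm) at ωB97M-V/def2-TZVP on geometries from B3LYP-D3(BJ)/def2-SVP in the gas phase, and a barrier is counted from the separated molecules. For the cost of bending, the calculation finds that the electronic distortion energy of partner B at B3LYP-D3(BJ)/def2-SVP in the gas phase, 8.6 kcal/mol, is smaller than that of partner A, 19.2 kcal/mol. Against this cost stands an electronic interaction energy of -20.6 kcal/mol between the two distorted partners at the transition state at B3LYP-D3(BJ)/def2-SVP in the gas phase.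

How high is the climb, then? The computed step has a barrier in free energy (low modes after Grimme, 1 atm) above the separated molecules at ωB97M-V/def2-TZVP//B3LYP-D3(BJ)/def2-SVP in the gas phase that comes to 26.8 kcal/mol. And where does it end? It ends with a reaction energy in free energy (low modes after Grimme, 1 atm) between the separate, relaxed molecules of the two sides at ωB97M-V/def2-TZVP//B3LYP-D3(BJ)/def2-SVP in the gas phase that comes to -21.3 kcal/mol.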